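At the saddle point of this ring closure, which of the two new bonds is the shorter?

Start from the structures as drawn: `C[C:1]#[N+:2][O-:9].CN=[C:4]=[O:7]>>C/N=[c:4]1/[o:9][n:2][c:1](C)[o:7]1`. The step drawn here, read from left to right, is a 1,3-dipolar cycloaddition of a nitrile oxide to an isocyanate. This way round at the carbon-oxygen double bond is computed here as a rival to the others; whether partners of these two kinds take it in an experiment is not said here.

Which molecule brings which atoms? Partner A is `C[C:1]#[N+:2][O-:9]`, which bears C1, N2 and O9, and partner B is `CN=[C:4]=[O:7]`, which bears C4 and O7. Partner A is drawn with N2 positive and O9 negative, and a methyl group sits on C1. In partner B, C4 is doubly bonded to O7 and also to a nitrogen that bears the second methyl group.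

What has to happen to reach the product? Two bonds form: C1-O7 and O9-C4. Each joins a carbon of one partner to an oxygen of the other, so a ring closes with C4, O9, N2, C1 and O7 in it, five atoms in all. The nitrogen on C4 stays outside that ring, as does the methyl group on C1. The drawing settles which atoms meet. It leaves open what passes between the partners, how far each contact has come and what the climb costs.

Which partner gives electrons? The frontier orbitals offer one answer: the gap from the HOMO of partner A to the LUMO of partner B at B3LYP-D3(BJ)/def2-SVP, 7.5 eV, is smaller than the gap from the HOMO of partner B to the LUMO of partner A at B3LYP-D3(BJ)/def2-SVP, 8.4 eV. For the atoms themselves, by bond order is meant the Wiberg bond order in the IAO basis, by charge the IAO charge, at B3LYP-D3(BJ)/def2-SVP. O9 carries -0.40 e on O9 at the reactant end of the path and -0.29 e on O9 at the transition state. C1 carries 0.01 e on C1 at the reactant end of the path and 0.22 e on C1 at the transition state. On the other partner, O7 carries -0.41 e on O7 at the reactant end of the path and -0.44 e on O7 at the transition state. C4 carries 0.48 e on C4 at the reactant end of the path and 0.46 e on C4 at the transition state.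

How long are the new bonds at the saddle point? The optimised structure has a single imaginary frequency of 489i cm-1. O9-C4 at the transition state, 1.84 Å, is shorter than C1-O7, 2.11 Å. For scale, the finished ring has a C1-O7 distance of 1.36 Å at the product end of the path and an O9-C4 distance of 1.36 Å.

How far has each new bond come? The bond order of C1-O7 at the transition state, 0.23, is smaller than that of O9-C4, 0.42. C1-O7 stands at 22% of its change in bond order at the transition state, and O9-C4 stands at 41% of its change in bond order. At the transition state, O9-C4 is further along than C1-O7. The bonds already present in the partners stand at N2-O9 with a bond order of 1.26 at the transition state, C1-N2 with a bond order of 2.22 and O7-C4 with a bond order of 1.58.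

Where does this put the saddle point between reactants and product? On average the two forming bonds stand at 32% of their change in bond order, and this is an early transition state. Along the path the bonds change in one stage.

Now the energy: how high is the climb to this saddle point? The level is B3LYP-D3(BJ)/def2-TZVP//B3LYP-D3(BJ)/def2-SVP in the gas phase and the energies are given in electronic energy, unless something else is named; a barrier is counted from the separated molecules. The calculation gives a 28.7 kcal/mol barrier in electronic energy above the separated molecules at B3LYP-D3(BJ)/def2-TZVP//B3LYP-D3(BJ)/def2-SVP in the gas phase.

What does it cost to bend each partner into shape? The electronic distortion energy of partner A at B3LYP-D3(BJ)/def2-SVP in the gas phase, 27.1 kcal/mol, is larger than that of partner B, 25.1 kcal/mol. The 27.1 kcal/mol of electronic energy to distort partner A, the 25.1 kcal/mol of electronic energy to distort partner B and the electronic interaction energy of -24.2 kcal/mol between them add up to the barrier of 28.0 kcal/mol in electronic energy above the separated molecules at B3LYP-D3(BJ)/def2-SVP in the gas phase.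

Where does the step end, once the ring is closed? The path finishes at a -19.4 kcal/mol reaction energy in electronic energy between the separate, relaxed molecules of the two sides at B3LYP-D3(BJ)/def2-TZVP//B3LYP-D3(BJ)/def2-SVP in the gas phase. With the geometries unchanged, a better level, ωB97M-V/def2-TZVP, gives this step a reaction energy of -31.1 kcal/mol.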